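Let us put the step on the board: `O=C(c1ccccc1)N(C[CH:3]=[CH2:4])c1n[nH]c(=O)c(-c2ccccc2)[c:2]1>>O=C(c1ccccc1)N1C[CH:3][CH2:4][c:2]2c1n[nH]c(=O)c2-c1ccccc1`. We read the left-hand structure outward from the reacting atoms. C2 is the ring carbon that carries the unpaired electron, and it bears no hydrogen. One neighbour of C2 holds the phenyl group; the other holds the amide nitrogen. That nitrogen bears a benzoyl group and an allyl chain, whose inner alkene carbon is C3 and whose terminal methylene is C4. A methylene group links C3 to the nitrogen. On the right-hand side, C2 and C4 are bonded and the unpaired electron sits on C3. So C4-C2 forms, and C4-C3 becomes a single bond.

The change drawn is an attack of an aryl radical on an allyl group that closes a six-membered ring.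

Now we have our questions. How far apart are C4 and C2 in the transition state? How much has the alkene bond stretched there? The calculation places C4-C2 at 2.34 Å in the transition state, with C4-C3 at 1.34 Å in the transition state beside it. For comparison, the alkene bond has C4-C3 measuring 1.32 Å at the reactant end. The closed ring carries C4-C2 measuring 1.51 Å at the product end and C4-C3 at 1.49 Å at the path's product end.

What about the energies? One convention covers them: gas-phase free energy (298 K, 1 atm, low modes treated after Grimme) is meant, counted from the path's first minimum. The source of both geometries and energies is OrbMol v2 (a neural network potential). How high is the barrier to closing this ring? The climb comes out as a barrier of 4.0 kcal/mol. And what is the energy balance of the whole step? The computed answer is a -36.7 kcal/mol reaction energy, between the minima at either end. The path began from a single starting conformer. The potential mimics ωB97M-V in def2-TZVPD.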